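The ring of atoms in which the bonds change can be read from the labels of the step: `[CH2:2]=[N+:7]=[N-:1].CC(C)(C)O[CH:4]=[C:5](C)C>>CC(C)(C)O[C@H:4]1[CH2:2][N:7]=[N:1][C:5]1(C)C`. At the saddle point the reacting atoms C2, N7, N1, C5 and C4 form a ring of five atoms. The step drawn here, read from left to right, is a 1,3-dipolar cycloaddition of a diazo compound to an alkene.

Which bonds does the drawing ask for? C2 is the methylene carbon of the diazo compound, and N1 is its terminal nitrogen. C4 bears the tert-butoxy group, and C5 bears two methyl groups. C2-C4 forms, and N1-C5 forms. C2-N7 drops to a single bond, and C4-C5 drops to a single bond.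

Where was the saddle point located? It and the minima on both sides were optimised at B3LYP-D3(BJ)/def2-SVP. Every other level below is a single point on those geometries. How high is the barrier at the level of the geometry, and what is the reaction energy? What follows is electronic energy at B3LYP-D3(BJ)/def2-SVP in the gas phase, with each barrier counted from the separated molecules, wherever nothing else is named. The step carries a 17.4 kcal/mol barrier in electronic energy above the separated molecules at B3LYP-D3(BJ)/def2-SVP in the gas phase. Between its two sides comes a -30.6 kcal/mol reaction energy in electronic energy between the separate, relaxed molecules of the two sides at B3LYP-D3(BJ)/def2-SVP in the gas phase.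

What does another basis set give, with B3LYP-D3(BJ)/6-31G(d)? The step now shows a 15.6 kcal/mol barrier in electronic energy above the separated molecules at B3LYP-D3(BJ)/6-31G(d)//B3LYP-D3(BJ)/def2-SVP in the gas phase. Its two sides give a -35.0 kcal/mol reaction energy in electronic energy between the separate, relaxed molecules of the two sides at B3LYP-D3(BJ)/6-31G(d)//B3LYP-D3(BJ)/def2-SVP in the gas phase. From B3LYP-D3(BJ)/def2-SVP to B3LYP-D3(BJ)/6-31G(d)//B3LYP-D3(BJ)/def2-SVP the barrier, counted from the separated molecules, falls by 1.8 kcal/mol; both barriers are in electronic energy in the gas phase.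

What comes of PBE0-D3(BJ)/def2-SVP? The saddle point carries a 17.1 kcal/mol barrier in electronic energy above the separated molecules at PBE0-D3(BJ)/def2-SVP//B3LYP-D3(BJ)/def2-SVP in the gas phase. The two sides give a -38.2 kcal/mol reaction energy in electronic energy between the separate, relaxed molecules of the two sides at PBE0-D3(BJ)/def2-SVP//B3LYP-D3(BJ)/def2-SVP in the gas phase. From B3LYP-D3(BJ)/def2-SVP to PBE0-D3(BJ)/def2-SVP//B3LYP-D3(BJ)/def2-SVP the barrier, counted from the separated molecules, moves by 0.3 kcal/mol: the two values count as about the same; both barriers are in electronic energy in the gas phase.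

And ωB97X-D/def2-SVP? The step has a 20.6 kcal/mol barrier in electronic energy above the separated molecules at ωB97X-D/def2-SVP//B3LYP-D3(BJ)/def2-SVP in the gas phase. Its two sides give a -38.0 kcal/mol reaction energy in electronic energy between the separate, relaxed molecules of the two sides at ωB97X-D/def2-SVP//B3LYP-D3(BJ)/def2-SVP in the gas phase. From B3LYP-D3(BJ)/def2-SVP to ωB97X-D/def2-SVP//B3LYP-D3(BJ)/def2-SVP the barrier, counted from the separated molecules, rises by 3.2 kcal/mol; both barriers are in electronic energy in the gas phase.

How does the step stand once the basis set is ωB97X-D/6-311+G(d,p)? The saddle point carries a 20.7 kcal/mol barrier in electronic energy above the separated molecules at ωB97X-D/6-311+G(d,p)//B3LYP-D3(BJ)/def2-SVP in the gas phase. The two sides give a -37.9 kcal/mol reaction energy in electronic energy between the separate, relaxed molecules of the two sides at ωB97X-D/6-311+G(d,p)//B3LYP-D3(BJ)/def2-SVP in the gas phase. From B3LYP-D3(BJ)/def2-SVP to ωB97X-D/6-311+G(d,p)//B3LYP-D3(BJ)/def2-SVP the barrier, counted from the separated molecules, rises by 3.3 kcal/mol; both barriers are in electronic energy in the gas phase.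

One level remains open: what does M06-2X/6-311+G(d,p) give? The step shows a 19.6 kcal/mol barrier in electronic energy above the separated molecules at M06-2X/6-311+G(d,p)//B3LYP-D3(BJ)/def2-SVP in the gas phase. Its two sides give a -37.3 kcal/mol reaction energy in electronic energy between the separate, relaxed molecules of the two sides at M06-2X/6-311+G(d,p)//B3LYP-D3(BJ)/def2-SVP in the gas phase. From B3LYP-D3(BJ)/def2-SVP to M06-2X/6-311+G(d,p)//B3LYP-D3(BJ)/def2-SVP the barrier, counted from the separated molecules, rises by 2.2 kcal/mol; both barriers are in electronic energy in the gas phase.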